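Student: Which groups sit at the reacting atoms of this step, and which bonds change between them?

Tutor: Start from the step as drawn: `COc1ccc[c:8]([O:9]/[C:1](C)=[N:5]/C)c1>>COc1ccc[c:8]([N:5](C)[C:1](C)=[O:9])c1`. As drawn, from left to right, this step is a Chapman rearrangement.

The reactant is one neutral molecule, an aryl imidate. Read its chain outward from the benzene ring: the ring carbon C8 bears O9, O9 is joined to C1, and C1 is joined to N5 by a double bond. C1 carries a methyl group as its third substituent, and N5 carries a methyl group of its own. C8 bears no hydrogen, and each of its two ring neighbours is a ring carbon with one hydrogen. A methoxy group stands on the ring, meta to C8, so one ring carbon lies between C8 and the carbon that bears the methoxy group. The methoxy group and the two methyl groups stay as drawn on both sides of the arrow.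

Now take the four bonds that change, all among the four atoms C8, O9, C1 and N5. C8-N5 forms, which joins the nitrogen to the ring. C8-O9 breaks, which parts the oxygen from the ring. O9-C1 rises to a double bond. C1-N5 drops to a single bond. No hydrogen changes its place, and no atom enters or leaves, so the two sides of the arrow are isomers.

The product is an amide, and what is new in it is the bond from the ring to nitrogen and the carbon-oxygen double bond at C1. N5 now bears the ring, its methyl group and C1, while C1 bears its methyl group, N5 and O9, and O9 is bound to C1 alone.

In this class one molecule passes through the saddle point; level, geometries and harmonic frequencies: B3LYP-D3(BJ)/def2-SVP; an ideal gas, 298.15 K, 1 atm; barriers count from the reactant at its lowest located minimum. The Gibbs free energy of activation is the electronic barrier plus the changes in zero-point energy and thermal enthalpy, plus the entropy term, which is minus the temperature times the change in entropy. In electronic energy 41.4 kcal/mol, in free energy 40.1 kcal/mol: this reaction's correction comes to -1.3 kcal/mol. 127 reactions of the class are counted: their median correction is -1.0 kcal/mol, and four of five run from -1.7 kcal/mol to -0.5 kcal/mol; here it lies inside that range. Among these reactions a correction of -1.0 kcal/mol brought the electronic barrier to the one in free energy, within a margin of 0.7 kcal/mol, in at least four cases in five. 41.4 kcal/mol less 1.0 kcal/mol leaves 40.4 kcal/mol; computed: 40.1 kcal/mol; the gap, 0.3 kcal/mol, lies inside the margin.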